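Notes to self on the ring closure of `C(OC[CH:8]=[CH2:6])/[CH:2]=[CH:1]/[CH:7]=[CH2:9]`. Start with what sits where. C9, C7, C1 and C2 make up the butadiene unit, with C9 as its free methylene end. C2 carries a methylene group that leads to the ether oxygen. On the other side of that oxygen comes a second methylene group, and this one is attached to C8. C8 is doubly bonded to C6, the terminal methylene of the allyl arm. The diene and the alkene therefore belong to one molecule, joined by a three-atom tether of carbon, oxygen and carbon.

The product is `C1OC[C@H:8]2[C@@H:2]1[CH:1]=[CH:7][CH2:9][CH2:6]2`. C9-C6 forms and C2-C8 forms. C7-C1 rises to a double bond. C9-C7 drops to a single bond, C1-C2 drops to a single bond, and C6-C8 drops to a single bond. As drawn, the product has a cyclohexene ring fused to a five-membered ring that holds the oxygen, and the two rings share C2 and C8. The calculation labels the shape of the transition state as cis.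

The saddle point and the minima on both sides were optimised at B3LYP-D3(BJ)/def2-SVP; every other level here is a single point on those structures. Questions for later: how high is the barrier at the geometry's own level? What does each of the other levels give for it? What does the reaction energy come to?

Convention before any energies: what follows is electronic energy at B3LYP-D3(BJ)/def2-SVP in the gas phase wherever nothing else is named, with each barrier counted from the reactant at its lowest located minimum.

Barriers in one go: with the saddle point and the minima on both sides kept as optimised at B3LYP-D3(BJ)/def2-SVP, the barrier in electronic energy above the reactant at its lowest located minimum in the gas phase comes to 21.2 kcal/mol at B3LYP-D3(BJ)/def2-SVP, 26.4 kcal/mol at B3LYP/def2-SVP, 22.5 kcal/mol at B3LYP-D3(BJ)/def2-TZVP, 25.3 kcal/mol at ωB97M-V/def2-TZVP and 26.2 kcal/mol at ωB97X-D/def2-TZVP.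

Reaction energies next. At the home level the computed value is a -37.1 kcal/mol reaction energy in electronic energy between the separate, relaxed molecules of the two sides at B3LYP-D3(BJ)/def2-SVP in the gas phase. Leaving out the dispersion term gives a -33.3 kcal/mol reaction energy in electronic energy between the separate, relaxed molecules of the two sides at B3LYP/def2-SVP//B3LYP-D3(BJ)/def2-SVP in the gas phase. The next entry is a -31.9 kcal/mol reaction energy in electronic energy between the separate, relaxed molecules of the two sides at B3LYP-D3(BJ)/def2-TZVP//B3LYP-D3(BJ)/def2-SVP in the gas phase. Then there is a -40.3 kcal/mol reaction energy in electronic energy between the separate, relaxed molecules of the two sides at ωB97M-V/def2-TZVP//B3LYP-D3(BJ)/def2-SVP in the gas phase, and finally a -40.3 kcal/mol reaction energy in electronic energy between the separate, relaxed molecules of the two sides at ωB97X-D/def2-TZVP//B3LYP-D3(BJ)/def2-SVP in the gas phase.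

Now the shifts of the barrier. For the dispersion term, at B3LYP-D3(BJ)/def2-SVP, in electronic energy, the D3(BJ) dispersion term lowers the barrier, counted from the reactant at its lowest located minimum, by 5.2 kcal/mol. For the same method with the other basis set, set against B3LYP-D3(BJ)/def2-SVP, B3LYP-D3(BJ)/def2-TZVP//B3LYP-D3(BJ)/def2-SVP raises the barrier, counted from the reactant at its lowest located minimum, by 1.3 kcal/mol, both in electronic energy in the gas phase. Next in line, set against B3LYP-D3(BJ)/def2-SVP, ωB97M-V/def2-TZVP//B3LYP-D3(BJ)/def2-SVP raises the barrier, counted from the reactant at its lowest located minimum, by 4.1 kcal/mol, both in electronic energy in the gas phase. And to finish the list, set against B3LYP-D3(BJ)/def2-SVP, ωB97X-D/def2-TZVP//B3LYP-D3(BJ)/def2-SVP raises the barrier, counted from the reactant at its lowest located minimum, by 5.0 kcal/mol, both in electronic energy in the gas phase.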